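A: Here is the step as drawn: `C(=C\C(c1[c:1]([O-:6])c2c(cc1)OC(CC2)(C)C)=O)/c1ccc(cc1)N(C)C.[CH3:9][Br:8]>>CN(C)c1ccc(/C=C/C(=O)c2ccc3OC(C)(CCc3[c:1]2[O:6][CH3:9])C)cc1.[Br-:8]`. O6 carries the negative charge and is bonded to C1 of the benzene ring. One ring neighbour of C1 bears the ketone carbonyl, and the other is a ring-fusion carbon carrying a methylene group. C9 bears three hydrogens and Br8.

B: Which bonds change?

A: O6-C9 forms and C9-Br8 breaks. The drawing shows an SN2 attack on an alkyl halide by an aryloxide.

B: How high is the saddle point? Does that number change with the kind of energy, and with the zero of the count?

A: For the numbers, the measure is gas-phase electronic energy, from the separated molecules, except where stated. The neural network potential OrbMol v2 gave both geometries and energies. On this basis this step has a barrier of 5.9 kcal/mol, in electronic energy, above the separate molecules. The path began from a single starting conformer.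

B: That is the bare electronic energy. What does the free energy give?

A: Treating low modes after Grimme places each vibration's entropy between that of a harmonic oscillator and that of a free rotor, with a softer vibration closer to the rotor, while zero-point energy and enthalpy stay harmonic. With that treatment the step has a barrier of 18.2 kcal/mol, in free energy (298 K and 1 atm, low modes after Grimme), above the isolated molecules. The barrier measured from the separate molecules climbs by 12.3 kcal/mol when free energy takes the place of electronic energy.

B: Now the other zero. What does the count give in electronic energy when it begins at the pair of partners?

A: There this step has a barrier of 16.3 kcal/mol, in electronic energy, above the complex of both partners. The electronic barrier is 10.4 kcal/mol higher from the complex of the two partners than from the separated molecules.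

B: And in free energy?

A: The same saddle point then stands at a barrier of 17.1 kcal/mol, in free energy, above the two partners' complex. The potential was built to copy ωB97M-V in def2-TZVPD.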